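`C/[CH:6]=[CH:7]\Cl.Fc1cc(F)cc([C:8](=[O:9])[O:3][OH:5])c1>>C[C@@H:6]1[C@H:7](Cl)[O:5]1.Fc1cc(F)cc([C:8]([OH:9])=[O:3])c1`

`C/[CH:6]=[CH:7]\CO.Fc1cc(F)cc([C:8](=[O:9])[O:3][OH:5])c1>>C[C@H:6]1[C@@H:7](CO)[O:5]1.Fc1cc(F)cc([C:8]([OH:9])=[O:3])c1`

Read from left to right, both reactions drawn here are of one class: each is an epoxidation of an alkene by a peracid (the Prilezhaev reaction).

One group changes between the two drawings: the chlorine atom on C7 of the chloro member is replaced by a hydroxymethyl group on C7 of the hydroxymethyl member. Everything else in the starting materials is drawn alike. The alkene in each member has its double bond between C6 and C7, with a methyl group on C6. The oxidant in both is the same peracid: a benzene ring with two fluorine atoms and a peracid group, in which C8 holds a doubly bonded O9 and a singly bonded O3, O3 is joined to O5, and O5 carries H5.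

In both members O5 is the oxygen handed to the alkene. C6-O5 and C7-O5 form, closing a three-membered ring of C6, C7 and O5, and C6-C7 drops to a single bond. O5-O3 breaks. O5-H5 breaks, and H5 is taken up by O9 in the new H5-O9 bond. O3-C8 rises to a double bond and C8-O9 drops to a single bond.

The changed group stands directly on C7, an alkene carbon that gains a bond to O5. Each member gives an epoxide and a carboxylic acid. The epoxide has the methyl group on C6 and, on C7, the chlorine atom in the chloro member or the hydroxymethyl group in the hydroxymethyl member. The acid is the same in both: a difluorobenzoic acid with O3 as its carbonyl oxygen and the former H5 on O9.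

All barriers here are electronic energies in the gas phase; either member's barrier starts from the separated molecules; which barrier is the lower is said only for gaps over 1.0 kcal/mol; the energies at both levels rest on the geometries optimised at B3LYP-D3(BJ)/def2-SVP.

At M06-2X/def2-TZVP the calculation gives 28.0 kcal/mol for the chloro member and 19.3 kcal/mol for the hydroxymethyl member: the hydroxymethyl member has the lower one, by 8.7 kcal/mol.

At ωB97M-V/def2-TZVP, the chloro member has a barrier of 24.0 kcal/mol and the hydroxymethyl member one of 15.4 kcal/mol; the gap is 8.6 kcal/mol, and the lower barrier is the hydroxymethyl member's.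

Between M06-2X/def2-TZVP and ωB97M-V/def2-TZVP the two barriers move by -4.0 kcal/mol (the chloro member) and -3.9 kcal/mol (the hydroxymethyl member); the gap between the two, counted as the hydroxymethyl member's barrier less the chloro member's, changes from -8.7 kcal/mol to -8.6 kcal/mol, by 0.1 kcal/mol.

Taking the counted pairs of the class together, 570 pairs of 412 reactions, a barrier's move has a median size of 4.1 kcal/mol, a gap's move one of 0.2 kcal/mol, and eight of ten gaps move by no more than 0.5 kcal/mol; counted over the 443 pairs whose gap is called at M06-2X/def2-TZVP: the same order at ωB97M-V/def2-TZVP in 422, the other order in none, too close to call in 21; this pair is among those counted.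

With a further pair of the class in view, the gap at ωB97M-V/def2-TZVP is estimated as the gap at M06-2X/def2-TZVP, plus or minus 0.5 kcal/mol in eight cases of ten; against a gap's 0.2 kcal/mol, a barrier's own median move is 4.1 kcal/mol: twice as much or more; these numbers leave aside how near either level comes to the truth.

This pair's own move of the gap, 0.1 kcal/mol, lies within the 0.5 kcal/mol of eight in ten; the hydroxymethyl member has the lower barrier at M06-2X/def2-TZVP and at ωB97M-V/def2-TZVP alike: the order holds.

How often such an estimate holds was counted on some computed cases of the class; for further cases it may hold less often.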